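Bonds to make and break, by atom label, read off this drawing: `COC(C[CH2:1][C:9](=O)[N:5]=[N+:8]=[N-:6])OC>>COC(C[CH2:1][N:5]=[C:9]=O)OC.[N:8]#[N:6]`. The step drawn here, read from left to right, is a Curtius rearrangement. New on the product side is C1-N5; gone are C1-C9 and N5-N8. The left side is one molecule, `COC(C[CH2:1][C:9](=O)[N:5]=[N+:8]=[N-:6])OC`, an acyl azide: a four-carbon chain with a dimethyl acetal carbon at one end and the carbonyl carbon C9 at the other. C9 carries its oxygen, the methylene carbon C1 and N5. From N5 runs the azide chain N5, N8, N6, with a formal plus charge on N8 and a formal minus charge on N6. The right side is two molecules. The big one, `COC(C[CH2:1][N:5]=[C:9]=O)OC`, is an isocyanate. Note the move: C1 passes from C9 to N5, taking the whole acetal-bearing chain with it. C9-N5 rises to a double bond, and C9 ends up with two neighbours, N5 and the oxygen. The small one, `[N:8]#[N:6]`, is dinitrogen, made of N8 and N6. N8-N6 is drawn double in the azide and triple in dinitrogen, and both atoms carry no formal charge there. A reaction energy is the difference between the separate, relaxed molecules of the two sides; the geometries come from B3LYP-D3(BJ)/def2-SVP and stay the same at both levels; all energies are electronic energies in the gas phase. At B3LYP-D3(BJ)/def2-SVP this step's reaction energy is -44.0 kcal/mol; at ωB97M-V/def2-TZVP it is -51.9 kcal/mol; the shift is -7.9 kcal/mol. Within the class, over 224 counted steps, the median shift is -9.1 kcal/mol and eight of ten fall between -9.6 kcal/mol and -8.6 kcal/mol; this step is among those counted and lies over that span. With a further step of this class in hand, take 9.1 kcal/mol off its reaction energy at B3LYP-D3(BJ)/def2-SVP to estimate the one at ωB97M-V/def2-TZVP; the margin is 0.5 kcal/mol, as far as that span reaches from the median; such a margin covers the move from one level to the other and says nothing of the error left at the second. For this step the rule yields -44.0 kcal/mol less 9.1 kcal/mol, that is -53.1 kcal/mol; the value computed at ωB97M-V/def2-TZVP is -51.9 kcal/mol; the difference, 1.2 kcal/mol, is outside the margin.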